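A: The bonds to make and break in `C/[CH:3]=[C:2](Cl)/[CH:7]=[CH:6]\[CH3:5]>>C[CH2:3]/[C:2](Cl)=[CH:7]\[CH:6]=[CH2:5]` are these: H5-C5 breaks and H5-C3 forms.

B: That is only the hydrogen. What happens along the chain between C5 and C3?

A: C5-C6 rises to a double bond and C7-C2 rises to a double bond. C6-C7 drops to a single bond and C2-C3 drops to a single bond. The chlorine stays on C2.

B: What class of step is that?

A: As drawn, from left to right, this step is a [1,5]-sigmatropic hydrogen shift.

B: So the hydrogen leaves the methyl carbon C5 and arrives at C3, which carries the other methyl group. How high is the saddle point between the two ends? A barrier needs a zero, a level and a medium before it means anything.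

A: Then those come now. Unless something else is named, barriers are counted from the reactant at its lowest located minimum and given in electronic energy, in the gas phase, at ωB97M-V/def2-TZVP//B3LYP-D3(BJ)/def2-SVP. For this step the calculation finds a 37.3 kcal/mol barrier at ωB97M-V/def2-TZVP//B3LYP-D3(BJ)/def2-SVP in the gas phase, in electronic energy, above the reactant at its lowest located minimum.

B: Is that the only place to start the count? The path has a minimum of its own at the reactant end.

A: Counting from there, the same saddle point stands at a 38.7 kcal/mol barrier at ωB97M-V/def2-TZVP//B3LYP-D3(BJ)/def2-SVP in the gas phase, in electronic energy, above the minimum at the reactant end of the path.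

B: What do other levels give on the same geometries?

A: The barrier in electronic energy above the reactant at its lowest located minimum in the gas phase, always with the saddle point and the minima on both sides as optimised at B3LYP-D3(BJ)/def2-SVP, comes to 34.8 kcal/mol at B3LYP-D3(BJ)/def2-SVP, 35.3 kcal/mol at B3LYP-D3(BJ)/def2-TZVP, 36.9 kcal/mol at M06-2X/6-311+G(d,p), 33.2 kcal/mol at PBE0-D3(BJ)/def2-SVP and 37.3 kcal/mol at ωB97M-V/def2-TZVP.

B: And each one set against the level of the geometry?

A: With B3LYP-D3(BJ)/def2-SVP as the reference, B3LYP-D3(BJ)/def2-TZVP//B3LYP-D3(BJ)/def2-SVP moves the barrier, counted from the reactant at its lowest located minimum, by no more than 0.5 kcal/mol, in electronic energy in the gas phase: the two values count as about the same. Next, with B3LYP-D3(BJ)/def2-SVP as the reference, M06-2X/6-311+G(d,p)//B3LYP-D3(BJ)/def2-SVP gives a barrier, counted from the reactant at its lowest located minimum, that is 2.1 kcal/mol higher, in electronic energy in the gas phase. The remaining comparison: with B3LYP-D3(BJ)/def2-SVP as the reference, PBE0-D3(BJ)/def2-SVP//B3LYP-D3(BJ)/def2-SVP gives a barrier, counted from the reactant at its lowest located minimum, that is 1.6 kcal/mol lower, in electronic energy in the gas phase.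

B: Does a continuum medium change the count?

A: Start with the polar medium. The barrier, counted from the reactant at its lowest located minimum, moves by 0.1 kcal/mol on the way from the gas phase into a conductor-like polarizable continuum model of acetonitrile, at B3LYP-D3(BJ)/def2-SVP, in electronic energy: the two values count as about the same. With the second model, the barrier, counted from the reactant at its lowest located minimum, moves by 0.1 kcal/mol on the way from the gas phase into the SMD (solvation model based on density) continuum model of acetonitrile, at B3LYP-D3(BJ)/def2-SVP, in electronic energy: the two values count as about the same. Now the other solvent. The barrier, counted from the reactant at its lowest located minimum, moves by 0.1 kcal/mol on the way from the gas phase into a conductor-like polarizable continuum model of toluene, at B3LYP-D3(BJ)/def2-SVP, in electronic energy: the two values count as about the same. With its second model, the barrier, counted from the reactant at its lowest located minimum, moves by 0.0 kcal/mol on the way from the gas phase into the SMD (solvation model based on density) continuum model of toluene, at B3LYP-D3(BJ)/def2-SVP, in electronic energy: the two values count as about the same.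

B: Where does the step lead?

A: The step has a reaction energy of 2.9 kcal/mol at ωB97M-V/def2-TZVP//B3LYP-D3(BJ)/def2-SVP in the gas phase, in electronic energy, between the minima at the two ends of the path. The path also has a reaction energy of 3.3 kcal/mol at B3LYP-D3(BJ)/def2-SVP in the gas phase, in electronic energy, between the minima at the two ends of the path.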